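Start with what the drawing fixes: `C[S:7]CCCC#N.C[C:8](=[O:6])[O:1][OH:5]>>C[S@@:7](CCCC#N)=[O:5].C[C:8]([OH:6])=[O:1]`. S7 carries a methyl group and a chain of three methylene groups that ends in a cyano group. O5 holds H5 and is bonded to O1. O1 is bonded to C8, the carbonyl carbon, which also bears O6 and a methyl group. What has to change? S7-O5 forms, O5-O1 breaks, O5-H5 breaks and H5-O6 forms, while C8-O6 drops to a single bond and O1-C8 rises to a double bond.

As drawn, from left to right, this step is an oxidation of a sulfide or thiophene at sulfur by a peracid. The barrier is computed for the neutral sulfide and the neutral peracid in the gas phase, so it gives no rate, and this step alone does not show how a sulfide compares with its sulfoxide.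

A sceptic asks for two things before accepting any figure for this saddle point. Which kind of energy is meant? From which starting point is the count made? Now the ground for every figure: the setting, unless another is named: electronic energy, ωB97M-V/def2-TZVP//B3LYP-D3(BJ)/def2-SVP, the gas phase, with a barrier measured from the separated molecules. There the calculation finds a barrier of 15.2 kcal/mol in electronic energy above the separated molecules at ωB97M-V/def2-TZVP//B3LYP-D3(BJ)/def2-SVP in the gas phase.

What does zero-point energy do to that count? The saddle point then stands at a barrier of 15.3 kcal/mol in electronic energy with zero-point energy above the separated molecules at ωB97M-V/def2-TZVP//B3LYP-D3(BJ)/def2-SVP in the gas phase. And enthalpy? The same starting point gives a barrier of 15.2 kcal/mol in enthalpy above the separated molecules at ωB97M-V/def2-TZVP//B3LYP-D3(BJ)/def2-SVP in the gas phase. Free energy comes next, in its harmonic form. The count stands at a barrier of 27.3 kcal/mol in free energy (harmonic, 1 atm) above the separated molecules at ωB97M-V/def2-TZVP//B3LYP-D3(BJ)/def2-SVP in the gas phase. On the level of the geometry, the barrier, counted from the separated molecules, rises by 12.1 kcal/mol when free energy (harmonic, 1 atm) takes the place of electronic energy at B3LYP-D3(BJ)/def2-SVP in the gas phase.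

Can the soft vibrations be trusted as harmonic? The treatment of low modes after Grimme gives each vibration an entropy between that of a harmonic oscillator and that of a free rotor, the closer to the rotor the softer the vibration, while zero-point energy and enthalpy stay harmonic. With that treatment the calculation has a barrier of 28.2 kcal/mol in free energy (low modes after Grimme, 1 atm) above the separated molecules at ωB97M-V/def2-TZVP//B3LYP-D3(BJ)/def2-SVP in the gas phase.

What of the standard state? The harmonic treatment comes to a barrier of 25.4 kcal/mol in free energy (harmonic, 1 M) above the separated molecules at ωB97M-V/def2-TZVP//B3LYP-D3(BJ)/def2-SVP in the gas phase. The Grimme treatment comes to a barrier of 26.3 kcal/mol in free energy (low modes after Grimme, 1 M) above the separated molecules at ωB97M-V/def2-TZVP//B3LYP-D3(BJ)/def2-SVP in the gas phase.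

One question remains open: where does the count begin? Two partners can be counted from the separated molecules or from the complex that they form. Counted from the complex of the two partners the barrier in electronic energy at B3LYP-D3(BJ)/def2-SVP in the gas phase is 9.2 kcal/mol higher than counted from the separated molecules. The depth of the complex is no sharp number here: in a double-zeta basis close partners borrow each other's basis functions, and that lowers both the complex and the transition state by a few kcal/mol against the separated molecules. With the complex as the zero, the calculation has a barrier of 20.7 kcal/mol in electronic energy above the complex of the two partners at ωB97M-V/def2-TZVP//B3LYP-D3(BJ)/def2-SVP in the gas phase. The free energy with the Grimme treatment stands at a barrier of 21.1 kcal/mol in free energy (low modes after Grimme, 1 M) above the complex of the two partners at ωB97M-V/def2-TZVP//B3LYP-D3(BJ)/def2-SVP in the gas phase.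

Where does the step lead? The step has a -52.8 kcal/mol reaction energy in electronic energy between the minima at the two ends of the path at ωB97M-V/def2-TZVP//B3LYP-D3(BJ)/def2-SVP in the gas phase. The geometry level has a -43.3 kcal/mol reaction energy in electronic energy between the minima at the two ends of the path at B3LYP-D3(BJ)/def2-SVP in the gas phase.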